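`CC(C)/[CH:2]=[S+:9]/[O-:7].CCS[CH:1]=[CH2:4]`

The ring in which the bonds change has five atoms: C2, S9, O7, C1 and C4. I write the step down before anything else: `CC(C)/[CH:2]=[S+:9]/[O-:7].CCS[CH:1]=[CH2:4]>>CCS[C@H:1]1[O:7][S:9][C@H:2](C(C)C)[CH2:4]1`. C2-C4 is a new bond, and O7-C1 is a new bond. C2-S9 drops to a single bond. C4-C1 drops to a single bond. The step drawn here, read from left to right, is a 1,3-dipolar cycloaddition of a sulfine (a thiocarbonyl oxide) to an alkene. This sulfine has two forms, and this step starts from the one with the larger group on carbon across from the oxygen; its barrier and reaction energy count from that form alone. The saddle point is exo, with ethylthio as the reference group.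

Now the open questions. How high is this saddle point? Which kind of energy do I mean when I say barrier? And above which starting point do I count it? I take them in that order, one at a time.

I fix my convention now. Unless something else is named, barriers are counted from the separated molecules and given in electronic energy, in the gas phase, at ωB97M-V/def2-TZVP//B3LYP-D3(BJ)/def2-SVP. My anchor is a barrier of 14.8 kcal/mol at ωB97M-V/def2-TZVP//B3LYP-D3(BJ)/def2-SVP in the gas phase, in electronic energy, above the separated molecules.

Next I walk through the kinds of energy, one term at a time. Zero-point energy is the vibrational energy that a molecule keeps even in its lowest state. Going from electronic energy to electronic energy with zero-point energy at B3LYP-D3(BJ)/def2-SVP in the gas phase raises the barrier, counted from the separated molecules, by 1.6 kcal/mol. With that term included, I write down a barrier of 16.4 kcal/mol at ωB97M-V/def2-TZVP//B3LYP-D3(BJ)/def2-SVP in the gas phase, in electronic energy with zero-point energy, above the separated molecules. Enthalpy is my next stop, and there I note a barrier of 15.8 kcal/mol at ωB97M-V/def2-TZVP//B3LYP-D3(BJ)/def2-SVP in the gas phase, in enthalpy, above the separated molecules. Then comes free energy, where I record a barrier of 29.6 kcal/mol at ωB97M-V/def2-TZVP//B3LYP-D3(BJ)/def2-SVP in the gas phase, in free energy (harmonic, 1 atm), above the separated molecules. I treat the low modes next and get a barrier of 30.4 kcal/mol at ωB97M-V/def2-TZVP//B3LYP-D3(BJ)/def2-SVP in the gas phase, in free energy (low modes after Grimme, 1 atm), above the separated molecules. I return to the harmonic treatment and move the standard state, which brings a barrier of 27.7 kcal/mol at ωB97M-V/def2-TZVP//B3LYP-D3(BJ)/def2-SVP in the gas phase, in free energy (harmonic, 1 M), above the separated molecules. I keep that standard state, bring back the low-mode treatment and arrive at a barrier of 28.5 kcal/mol at ωB97M-V/def2-TZVP//B3LYP-D3(BJ)/def2-SVP in the gas phase, in free energy (low modes after Grimme, 1 M), above the separated molecules.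

That settles the kinds, so I turn to the zero. The two partners also form a complex, and that minimum is a starting point of its own. I put my zero there and write a barrier of 20.8 kcal/mol at ωB97M-V/def2-TZVP//B3LYP-D3(BJ)/def2-SVP in the gas phase, in electronic energy, above the complex of the two partners. Counted from the complex of the two partners the barrier in electronic energy at B3LYP-D3(BJ)/def2-SVP in the gas phase is 11.2 kcal/mol higher than counted from the separated molecules. Keep basis-set superposition in mind: with a double-zeta basis, partners that sit close use each other's basis functions, so the complex and the saddle point both come out a few kcal/mol too low relative to the separated molecules. The free-energy entry on this zero is a barrier of 23.9 kcal/mol at ωB97M-V/def2-TZVP//B3LYP-D3(BJ)/def2-SVP in the gas phase, in free energy (harmonic, 1 atm), above the complex of the two partners.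

Where does the step lead? It ends in the closed ring `CCS[C@@H]1C[C@@H](C(C)C)SO1`. The calculation gives a -35.8 kcal/mol reaction energy at B3LYP-D3(BJ)/def2-SVP in the gas phase, in electronic energy, between the minima at the two ends of the path. The step shows a -30.7 kcal/mol reaction energy at ωB97M-V/def2-TZVP//B3LYP-D3(BJ)/def2-SVP in the gas phase, in electronic energy, between the minima at the two ends of the path.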